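I start with the drawing: `C[CH2:1][OH:3].COc1cccc(C[CH:8]=[O:4])c1>>C[CH:1]=[O:3].COc1cccc(C[CH2:8][OH:4])c1`. On the left stand two molecules. In the first, C1 carries a methyl group, the oxygen O3, the hydrogen H1 and one further hydrogen, and O3 carries the hydrogen H3. In the second, C8 is a carbonyl carbon, double-bonded to O4. A methylene group is joined to C8, and that methylene group is joined to a benzene ring with a methoxy group on it. C8 also carries a hydrogen of its own, and that hydrogen takes no part in the drawn changes. The step drawn here, read from left to right, is an uncatalysed transfer of two hydrogens from an alcohol to a carbonyl group.

Now I read off the changes. H1 starts on C1 and ends on C8. H3 starts on O3 and ends on O4. So H1-C8 and H3-O4 form, while H1-C1 and O3-H3 break. C1-O3 rises to a double bond, and C8-O4 drops to a single bond. Two bonds form, two break. The drawing leaves open where the transition state lies, how high it stands and how the bonds run against each other.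

I fix my terms now. Energies are given in electronic energy at B3LYP-D3(BJ)/def2-SVP in the gas phase and a barrier is counted from the complex of the two partners, unless something else is named. The bond orders are of Wiberg's kind, in the IAO basis. The path has a single stage.

Where on that path does the transition state lie? The transition state comes at 51% of the stretch of the path in which the bonds change. How far have the bond changes come there? Judged by how far the bond changes have come at the transition state, 49% on average (under 40% early, over 60% late), the transition state is central; the per cent of the stretch says where it lies on the way, which is another measure. How high does the path climb? In the calculation the climb comes out as a barrier of 30.7 kcal/mol above the complex of the two partners, in electronic energy at B3LYP-D3(BJ)/def2-SVP in the gas phase. Beside it I place a barrier of 36.2 kcal/mol above the complex of the two partners, in electronic energy at ωB97M-V/def2-TZVP//B3LYP-D3(BJ)/def2-SVP in the gas phase.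

I look at H1-C8, H3-O4, H1-C1 and O3-H3 at the top of the climb. Once 51% of the stretch of the path in which the bonds change lies behind, the electronic energy at B3LYP-D3(BJ)/def2-SVP in the gas phase has come to 30.7 kcal/mol above the complex of the two partners; H1-C8 measures 1.34 Å (bond order 0.48), H3-O4 measures 1.22 Å (0.41), H1-C1 measures 1.37 Å (0.45), O3-H3 measures 1.16 Å (0.47).

Do H1-C1 and O3-H3 change together or one after the other? Along the path H1-C1 and O3-H3 change together. How do H1-C1 and H1-C8 stand at the transition state? H1-C1 and H1-C8 are about equally far along at the transition state. And H3-O4 beside O3-H3? H3-O4 and O3-H3 are about equally far along at the transition state.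

I move on along the path and keep my eye on H1-C8 and H3-O4. Once 95% of the stretch of the path in which the bonds change lies behind, the electronic energy at B3LYP-D3(BJ)/def2-SVP in the gas phase has come to 11.2 kcal/mol above the complex of the two partners; H1-C8 measures 1.11 Å (bond order 0.88), H3-O4 measures 0.98 Å (0.75), H1-C1 measures 1.86 Å (0.06), O3-H3 measures 1.59 Å (0.12). From the point at 95% of that stretch the energy has 12.9 kcal/mol yet to fall to the minimum at the product end of the path. The calculation gives a reaction energy of -1.7 kcal/mol between the minima at the two ends of the path, in electronic energy at B3LYP-D3(BJ)/def2-SVP in the gas phase.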